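`c1ccc(C[NH2+:3][BH3-:8])cc1.C[CH:7]=[O:4]`

Let us stand at the board and begin with what is drawn. One partner carries a benzyl group on N3, and N3 is bonded to B8. N3 also carries H3, while B8 carries H8 and two further hydrogens. As drawn, N3 has a formal plus charge and B8 a formal minus charge. The other partner is small: C7 carries a methyl group and one hydrogen, and it is double-bonded to O4.

The whole step, with labels on the reacting atoms, is `c1ccc(C[NH2+:3][BH3-:8])cc1.C[CH:7]=[O:4]>>c1ccc(C[NH:3][BH2:8])cc1.C[CH2:7][OH:4]`.

The step drawn here, read from left to right, is a transfer of two hydrogens from an amine borane to a carbonyl group.

We read across the arrow. H8 leaves B8 and ends up on C7. H3 leaves N3 and ends up on O4. Two bonds form, H8-C7 and H3-O4. Two bonds break, B8-H8 and H3-N3. C7-O4 drops to a single bond. B8 and N3 stay bonded to each other, the benzyl group stays on N3, and the methyl group stays on C7.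

Two conventions go on the board before any number. Energies are given in electronic energy at B3LYP-D3(BJ)/def2-SVP in the gas phase, unless something else is named, and a barrier is counted from the complex of the two partners. The charges are IAO charges and the bond orders are of Wiberg's kind, in the IAO basis.

Now we follow four bonds along the path: H3-O4, H8-C7, H3-N3 and B8-H8. At 26% of the stretch of the path in which the bonds change the electronic energy at B3LYP-D3(BJ)/def2-SVP in the gas phase is 9.3 kcal/mol above the complex of the two partners, with H3-O4 at 1.55 Å (bond order 0.15), H8-C7 at 1.64 Å (0.20), H3-N3 at 1.06 Å (0.74), B8-H8 at 1.26 Å (0.74).

Where does the transition state lie? The transition state comes at 42% of the stretch of the path in which the bonds change, and judged by how far the bond changes have come, the transition state is early.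

How high is that saddle point? The calculation gives an 11.9 kcal/mol barrier in electronic energy above the complex of the two partners at B3LYP-D3(BJ)/def2-SVP in the gas phase. Right beside it stands a 15.5 kcal/mol barrier in electronic energy above the complex of the two partners at ωB97M-V/def2-TZVP//B3LYP-D3(BJ)/def2-SVP in the gas phase.

At the saddle point itself, which of the two hydrogens has moved on further? At the transition state, H3-N3 is less advanced than B8-H8, and H8-C7 is further along than H3-O4 at the transition state.

Do the bonds change in a single run, or one after the other? Along the path the bonds change in one stage.

And where does each bond reach its midway mark? B8-H8 is half changed at 42% of the stretch of the path in which the bonds change, and H8-C7 is half changed at 43% of that stretch. For the bonds to H3, H3-N3 is half changed at 48% of that stretch, and H3-O4 is half changed at 48% of that stretch.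

We now return to the same four labels, with H3 and H8 on the far side of the saddle point. At 95% of the stretch of the path in which the bonds change the electronic energy at B3LYP-D3(BJ)/def2-SVP in the gas phase is 8.1 kcal/mol below the complex of the two partners, with H3-O4 at 0.97 Å (bond order 0.80), H8-C7 at 1.11 Å (0.88), H3-N3 at 1.87 Å (0.07), B8-H8 at 1.96 Å (0.06).

At 95% of that stretch the path is not yet at its end: the energy there lies 5.3 kcal/mol above the minimum at the product end of the path. For the step as a whole, the calculation gives a -13.4 kcal/mol reaction energy in electronic energy between the minima at the two ends of the path at B3LYP-D3(BJ)/def2-SVP in the gas phase.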